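Let us start with what the forecaster had on the desk. It could see the structures, the bonds that change, the level and the medium. It saw no number of the calculation, so for the next few minutes you stand exactly where it stood. Here is the reaction as drawn: `c1ccc([C:1]#[N+:9][CH2-:3])cc1.c1coc(C[C:6]#[CH:4])n1>>c1ccc([C:1]2=[N:9][CH2:3][CH:4]=[C:6]2Cc2ncco2)cc1`.

As drawn, from left to right, this step is a 1,3-dipolar cycloaddition of a nitrile ylide to an alkyne.

Partner A is `[CH2-:3][N+:9]#[C:1]c1ccccc1`, which bears C1, C3 and N9, and partner B is `[CH:4]#[C:6]Cc1ncco1`, which bears C4 and C6.

Read the structures with me. In partner A a phenyl ring hangs on C1, C1 is drawn with a triple bond to the positively charged N9, and N9 bears the methylene carbon C3 with its formal negative charge. In partner B, C6 and C4 are the two ends of the triple bond. C4 carries the terminal hydrogen, and C6 carries the methylene arm that leads to the oxazole ring. Which bonds are new? C1-C6 forms, and C3-C4 forms. The product is a five-membered ring, with the arm and the oxazole still attached.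

What would you forecast from those structures alone? The forecaster reasoned, probably mistakenly, that the methylene end C3 should carry the larger orbital coefficient, which in the HOMO of such a nitrile ylide is usually placed on the nitrile carbon C1. It judged the terminal carbon C4 to be the accessible end of the alkyne. The forecaster pictured C6 as shielded by its oxazolylmethyl arm. A short forming bond C3-C4 and a clearly longer C1-C6 would then be expected at the transition state. The forecaster assumed an essentially unactivated alkyne, and it reasoned that this should raise the barrier. It reasoned that a nitrile ylide should be reactive enough to keep that barrier in check. The forecaster argued that forming two new bonds and a ring should release a great deal of energy. That release should push the transition state toward the reactant side. It concluded that the transition state would be early, with both forming bonds still long.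

Now let us open the calculation. The level is ωB97M-V/def2-TZVP//B3LYP-D3(BJ)/def2-SVP in the gas phase, the energies are given in electronic energy and a barrier is counted from the complex of the two partners, unless something else is named.

How high is the climb? The path shows a barrier of 2.3 kcal/mol in electronic energy above the separated molecules at B3LYP-D3(BJ)/def2-SVP in the gas phase. From the complex, the calculation has a barrier of 12.5 kcal/mol in electronic energy above the complex of the two partners at ωB97M-V/def2-TZVP//B3LYP-D3(BJ)/def2-SVP in the gas phase. The blind forecast of 10.5 kcal/mol for the barrier in electronic energy above the complex of the two partners at ωB97M-V/def2-TZVP//B3LYP-D3(BJ)/def2-SVP in the gas phase came out 2.0 kcal/mol too low, which counts as a hit.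

What lies on the far side of that climb? The two ends of the path are joined by a -90.1 kcal/mol reaction energy in electronic energy between the minima at the two ends of the path at ωB97M-V/def2-TZVP//B3LYP-D3(BJ)/def2-SVP in the gas phase.

And what does the climb cost each molecule? The electronic distortion energy of partner A at B3LYP-D3(BJ)/def2-SVP in the gas phase, 10.2 kcal/mol, is larger than that of partner B, 8.0 kcal/mol. Against that cost stands an electronic interaction energy of -16.0 kcal/mol between the two distorted partners at the transition state at B3LYP-D3(BJ)/def2-SVP in the gas phase.

Now go to the saddle point itself. The path has a single stage, and the saddle point has a single imaginary frequency of 366i cm-1.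

Where do the two new bonds stand there? Take the bond to the internal alkyne carbon: the optimised structure has C1-C6 at 2.50 Å at the transition state. The forecast of 2.55 Å for C1-C6 came out 0.05 Å too long, which counts as a hit.

Turn to the methylene end, where the structure shows C3-C4 at 2.42 Å. The forecast of 2.25 Å for C3-C4 came out 0.17 Å too short.

For scale, the finished ring has C1-C6 at 1.50 Å at the product end of the path and C3-C4 at 1.50 Å.

How far along is all this, then? You need one more convention here: bond orders are Wiberg bond orders in the IAO basis and charges are IAO charges, at B3LYP-D3(BJ)/def2-SVP. The forming bonds show a bond order of 0.19 for C1-C6 at the transition state and a bond order of 0.22 for C3-C4. The old bonds of the two partners stand at a bond order of 2.65 for C6-C4 and a bond order of 1.47 for C3-N9, which is drawn single but has partial double-bond character. C1-C6 has covered 18% of the way to its product bond order, and C3-C4 has covered 22% of the way to its product bond order. On average the two forming bonds stand at 20% of their change in bond order. The blind forecast that the transition state would be early holds: the transition state is early.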